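`C[C:4](=O)/[CH:7]=[CH:6]\[CH:5](N)[OH:2]`

I start with the ring of six reacting atoms at the saddle point. I walk round it: H2, O2, C5, C6, C7, C4, and back to H2. Every bond that changes lies on this loop.

The starting molecule is `C[C:4](=O)/[CH:7]=[CH:6]\[CH:5](N)[OH:2]`. O2 carries H2 and is bonded to C5. C5 also bears the amino group. C5 is joined to C6, C6 is double-bonded to C7, and C7 is joined to the acetyl carbon C4. The alkene is drawn cis, with C5 and C4 on one side of it.

Now the bond changes. O2-H2 breaks. C4-H2 forms. C5-C6 breaks. C4-C7 breaks. That is three bonds that break and one that forms. C5-O2 rises to a double bond. C6-C7 rises to a triple bond.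

What is left? Three fragments. C5 keeps its nitrogen and O2: `N[CH:5]=[O:2]`. C4 keeps its methyl group and its carbonyl oxygen and takes H2: `CC=O`. C6 and C7 leave as `C#C`. The whole step is `C[C:4](=O)/[CH:7]=[CH:6]\[CH:5](N)[OH:2]>>N[CH:5]=[O:2].C[CH:4]=O.[CH:7]#[CH:6]`.

One molecule goes to three in a single step. How high is the barrier? What does the step cost between its two end minima? And how does each number differ from one level to the next?

I need a convention for the energies: the level is B3LYP-D3(BJ)/def2-SVP in the gas phase and the energies are given in electronic energy, unless something else is named; a barrier is counted from the minimum at the reactant end of the path. The saddle point and the minima on both sides were optimised there. Every other level is a single point on those geometries.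

For the geometry's own level the calculation gives a 91.3 kcal/mol barrier in electronic energy above the minimum at the reactant end of the path at B3LYP-D3(BJ)/def2-SVP in the gas phase. Across the step it finds a 27.5 kcal/mol reaction energy in electronic energy between the minima at the two ends of the path at B3LYP-D3(BJ)/def2-SVP in the gas phase.

Next I take the level without the dispersion term. I get a 91.4 kcal/mol barrier in electronic energy above the minimum at the reactant end of the path at B3LYP/def2-SVP//B3LYP-D3(BJ)/def2-SVP in the gas phase. The reaction side comes out as a 24.3 kcal/mol reaction energy in electronic energy between the minima at the two ends of the path at B3LYP/def2-SVP//B3LYP-D3(BJ)/def2-SVP in the gas phase. As for the shift, set against B3LYP-D3(BJ)/def2-SVP, B3LYP/def2-SVP//B3LYP-D3(BJ)/def2-SVP moves the barrier, counted from the minimum at the reactant end of the path, by 0.2 kcal/mol, which counts as about the same, both in electronic energy in the gas phase.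

Then a new level with another basis set. The single points yield a 98.1 kcal/mol barrier in electronic energy above the minimum at the reactant end of the path at M06-2X/def2-TZVP//B3LYP-D3(BJ)/def2-SVP in the gas phase. With it comes a 29.0 kcal/mol reaction energy in electronic energy between the minima at the two ends of the path at M06-2X/def2-TZVP//B3LYP-D3(BJ)/def2-SVP in the gas phase. Set against B3LYP-D3(BJ)/def2-SVP, M06-2X/def2-TZVP//B3LYP-D3(BJ)/def2-SVP raises the barrier, counted from the minimum at the reactant end of the path, by 6.8 kcal/mol, both in electronic energy in the gas phase.

One level remains. Its single points return a 98.9 kcal/mol barrier in electronic energy above the minimum at the reactant end of the path at ωB97M-V/def2-TZVP//B3LYP-D3(BJ)/def2-SVP in the gas phase. For the ends of the path I have a 28.8 kcal/mol reaction energy in electronic energy between the minima at the two ends of the path at ωB97M-V/def2-TZVP//B3LYP-D3(BJ)/def2-SVP in the gas phase. Set against B3LYP-D3(BJ)/def2-SVP, ωB97M-V/def2-TZVP//B3LYP-D3(BJ)/def2-SVP raises the barrier, counted from the minimum at the reactant end of the path, by 7.7 kcal/mol, both in electronic energy in the gas phase.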